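`O=[S@@:3]1[O:1][CH2:8][CH:9]=[CH:2][C@H:6]1c1ncco1`

Let us start with the ring on the board. We have a six-membered ring of S3, O1, C8, C9, C2 and C6. S3 carries an exocyclic oxygen besides O1, and it is bonded to C6. C6 carries an oxazole ring, attached through the carbon between that ring's nitrogen and oxygen. C8 is a methylene end bonded to O1, and C9 and C2 share the double bond of the six-membered ring.

Now we write the step out: `O=[S@@:3]1[O:1][CH2:8][CH:9]=[CH:2][C@H:6]1c1ncco1>>O=[S:3]=[O:1].c1coc(/[CH:6]=[CH:2]\[CH:9]=[CH2:8])n1`. As drawn, from left to right, this step is a retro-hetero-Diels-Alder loss of sulfur dioxide from a sultine to a diene.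

Reading across, C6-S3 and C8-O1 break, so two bonds go. C6-C2 rises to a double bond, C2-C9 drops to a single bond, C9-C8 rises to a double bond, and O1-S3 rises to a double bond. In the calculation the reacting atoms form a ring of six atoms at the transition state, with the shape endo.

How high is the climb to that saddle point, and which number do we mean by "the barrier"? Does it move with the kind of energy? Does it move with the starting point?

We need a convention. The level is ωB97M-V/def2-TZVP//B3LYP-D3(BJ)/def2-SVP in the gas phase and the energies are given in electronic energy, unless something else is named; a barrier is counted from the reactant at its lowest located minimum. On that footing the climb comes out as a 25.7 kcal/mol barrier at ωB97M-V/def2-TZVP//B3LYP-D3(BJ)/def2-SVP in the gas phase, in electronic energy, above the reactant at its lowest located minimum.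

Now we walk through the kinds of energy, one at a time. Next comes a 24.1 kcal/mol barrier at ωB97M-V/def2-TZVP//B3LYP-D3(BJ)/def2-SVP in the gas phase, in electronic energy with zero-point energy, above the reactant at its lowest located minimum.

The next quantity is the heat taken up per mole at constant pressure in going from the reactant to the saddle point. For this quantity we write down a 24.2 kcal/mol barrier at ωB97M-V/def2-TZVP//B3LYP-D3(BJ)/def2-SVP in the gas phase, in enthalpy, above the reactant at its lowest located minimum.

Free energy is the next line on the board, and there we have a 24.3 kcal/mol barrier at ωB97M-V/def2-TZVP//B3LYP-D3(BJ)/def2-SVP in the gas phase, in free energy (harmonic, 1 atm), above the reactant at its lowest located minimum. Treating the low modes after Grimme brings us to a 24.1 kcal/mol barrier at ωB97M-V/def2-TZVP//B3LYP-D3(BJ)/def2-SVP in the gas phase, in free energy (low modes after Grimme, 1 atm), above the reactant at its lowest located minimum.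

The standard state is the last switch we can turn. The harmonic treatment then gives a 24.3 kcal/mol barrier at ωB97M-V/def2-TZVP//B3LYP-D3(BJ)/def2-SVP in the gas phase, in free energy (harmonic, 1 M), above the reactant at its lowest located minimum. The Grimme treatment gives a 24.1 kcal/mol barrier at ωB97M-V/def2-TZVP//B3LYP-D3(BJ)/def2-SVP in the gas phase, in free energy (low modes after Grimme, 1 M), above the reactant at its lowest located minimum.

Now the starting point. The path has a minimum of its own at the reactant end, and a count from there gives a 25.4 kcal/mol barrier at ωB97M-V/def2-TZVP//B3LYP-D3(BJ)/def2-SVP in the gas phase, in electronic energy, above the minimum at the reactant end of the path.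

Where does the step lead? The step carries a 4.8 kcal/mol reaction energy at ωB97M-V/def2-TZVP//B3LYP-D3(BJ)/def2-SVP in the gas phase, in electronic energy, between the minima at the two ends of the path. It also carries a 3.8 kcal/mol reaction energy at B3LYP-D3(BJ)/def2-SVP in the gas phase, in electronic energy, between the minima at the two ends of the path.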